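`C[CH:7]=[C:4]=O.C1CC([CH:1]=[O:3])C1`

What does replacing the cyclobutyl group on the aldehyde carbon C1 with a 3,5-difluorophenyl group do to the barrier of the cycloaddition between a ketene and an aldehyde?

In both members the ketene `C[CH:7]=[C:4]=O` carries a methyl group on C7, which is double-bonded to the central carbon C4. The aldehyde is `[O:3]=[CH:1]C1CCC1` in the cyclobutyl member and `[O:3]=[CH:1]c1cc(F)cc(F)c1` in the 3,5-difluorophenyl member. In each aldehyde C1 is double-bonded to O3. The varied group stands directly on C1, an atom that gains a bond. C7-C1 and C4-O3 form, while C7-C4 and C1-O3 each drop to a single bond. Each product, `C[C@@H]1C(=O)O[C@@H]1C1CCC1` or `C[C@H]1C(=O)O[C@H]1c1cc(F)cc(F)c1`, holds a four-membered ring.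

The forecaster reasoned that O3 would reach toward C4 and C7 toward C1. It argued that a more electrophilic C1 would let C7-C1 develop more easily. The forecaster expected the two fluorines to pull strongly through the ring and make C1 a better electrophile. It thought the cyclobutyl group would act as a weakly donating alkyl group with no conjugation. From these structures, the 3,5-difluorophenyl member should have the lower barrier. The forecaster also guessed the size of that gap.

Unless something else is named, an energy here is an electronic energy at ωB97M-V/def2-TZVP on geometries from B3LYP-D3(BJ)/def2-SVP in the gas phase, and a barrier is counted from the separated molecules. On the direction of the effect, the blind forecast that the 3,5-difluorophenyl member would have the lower barrier does not hold: the barrier in electronic energy above the separated molecules at ωB97M-V/def2-TZVP//B3LYP-D3(BJ)/def2-SVP in the gas phase for the cyclobutyl member, 22.6 kcal/mol, is lower than that for the 3,5-difluorophenyl member, 24.3 kcal/mol. The blind forecast of 2.0 kcal/mol for the gap by which the 3,5-difluorophenyl member would lie below the other, both barriers taken in electronic energy above the separated molecules at ωB97M-V/def2-TZVP//B3LYP-D3(BJ)/def2-SVP in the gas phase, came out 3.7 kcal/mol too large. Across the pair, the barrier in electronic energy above the separated molecules at ωB97M-V/def2-TZVP//B3LYP-D3(BJ)/def2-SVP in the gas phase of the cyclobutyl member lies 1.7 kcal/mol below that of the 3,5-difluorophenyl member.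

Now the two transition states. The bond orders are of Wiberg's kind, in the IAO basis and the charges are IAO charges, at B3LYP-D3(BJ)/def2-SVP. The transition state is early in both members, and the two members are about the same in the mean share of their change in bond order that the two forming bonds have made, the charge on C4 and the charge on O3, all at the transition state.

The varied group stands on C1. At that atom, the charge on C1 at the transition state of the 3,5-difluorophenyl member, 0.21 e, is more negative than that at the transition state of the cyclobutyl member, 0.24 e. The other end of the forming C7-C1 bond is C7, and there the charge on C7 at the transition state of the cyclobutyl member, -0.29 e, is more negative than that at the transition state of the 3,5-difluorophenyl member, -0.26 e.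

Next comes the question of how evenly the bonds change. Here the synchronicity at the transition state of the cyclobutyl member, 0.81, is larger than that at the transition state of the 3,5-difluorophenyl member, 0.70. Within the fluorinated member, at the transition state of the 3,5-difluorophenyl member, C7-C1 is less advanced than C4-O3.

The step ends at the four-membered ring, and for that end of the path the reaction energy in electronic energy between the separate, relaxed molecules of the two sides at ωB97M-V/def2-TZVP//B3LYP-D3(BJ)/def2-SVP in the gas phase for the cyclobutyl member, -35.0 kcal/mol, is lower than that for the 3,5-difluorophenyl member, -32.5 kcal/mol.

One more pair of barriers remains. The barrier in electronic energy above the separated molecules at B3LYP-D3(BJ)/def2-SVP in the gas phase for the 3,5-difluorophenyl member, 18.8 kcal/mol, and that for the cyclobutyl member, 18.6 kcal/mol, are about the same.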